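`C/[N:5]=[C:8](\C1CC1)[N-:9][N+:4]#[C:3]C1OCCO1`

On the open chain, a methyl group sits on N5, a cyclopropyl group on C8 and a dioxolanyl group on C3, the carbon at the end of the triple bond to N4. N9 carries the formal negative charge and N4 the formal positive charge, and these two nitrogens are bonded to each other. N9 is also bonded to C8, which is joined by a double bond to N5. The step as drawn is `C/[N:5]=[C:8](\C1CC1)[N-:9][N+:4]#[C:3]C1OCCO1>>C[n:5]1[c:8](C2CC2)[n:9][n:4][c:3]1C1OCCO1`. The step drawn here, read from left to right, is a ring closure of an N-imidoyl nitrile imine to a 4H-1,2,4-triazole. N5 and C3 stand at the two ends of the chain N5, C8, N9, N4, C3, so the one new bond, C3-N5, closes the ring. The ring of the product has five atoms, and the product carries no formal charge. Across the drawing, N9-C8 gains double-bond character, while the C3-N4 triple bond and the N5-C8 double bond both drop in order.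

How high is the barrier to this closure? Is that height one number, or does it depend on the kind of energy quoted and on the level of theory behind it? As a convention, unless something else is named, an energy here is an electronic energy at ωB97M-V/def2-TZVP on geometries from B3LYP-D3(BJ)/def2-SVP in the gas phase and a barrier is counted from the reactant at its lowest located minimum. The ring closure passes over a 6.0 kcal/mol barrier at ωB97M-V/def2-TZVP//B3LYP-D3(BJ)/def2-SVP in the gas phase, in electronic energy, above the reactant at its lowest located minimum.

What does the zero-point energy make of this value? With that term included, the step has a 5.2 kcal/mol barrier at ωB97M-V/def2-TZVP//B3LYP-D3(BJ)/def2-SVP in the gas phase, in electronic energy with zero-point energy, above the reactant at its lowest located minimum. And the enthalpy? Here the step has a 4.9 kcal/mol barrier at ωB97M-V/def2-TZVP//B3LYP-D3(BJ)/def2-SVP in the gas phase, in enthalpy, above the reactant at its lowest located minimum. The next kind of energy is free energy, where the calculation places a 5.2 kcal/mol barrier at ωB97M-V/def2-TZVP//B3LYP-D3(BJ)/def2-SVP in the gas phase, in free energy (harmonic, 1 atm), above the reactant at its lowest located minimum. The treatment of the low modes changes this entry to a 5.4 kcal/mol barrier at ωB97M-V/def2-TZVP//B3LYP-D3(BJ)/def2-SVP in the gas phase, in free energy (low modes after Grimme, 1 atm), above the reactant at its lowest located minimum. The standard state of a dissolved species is the reference concentration to which its free energy is referred, in place of a reference pressure of the gas. On that footing the step has a 5.2 kcal/mol barrier at ωB97M-V/def2-TZVP//B3LYP-D3(BJ)/def2-SVP in the gas phase, in free energy (harmonic, 1 M), above the reactant at its lowest located minimum and, with the low modes treated, a 5.4 kcal/mol barrier at ωB97M-V/def2-TZVP//B3LYP-D3(BJ)/def2-SVP in the gas phase, in free energy (low modes after Grimme, 1 M), above the reactant at its lowest located minimum.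

The level that supplied the geometries offers the same comparison between kinds of energy. To begin with, the barrier, counted from the reactant at its lowest located minimum, moves by 0.8 kcal/mol when electronic energy with zero-point energy takes the place of electronic energy at B3LYP-D3(BJ)/def2-SVP in the gas phase: the two values count as about the same. Next, the barrier, counted from the reactant at its lowest located minimum, falls by 1.1 kcal/mol when enthalpy takes the place of electronic energy at B3LYP-D3(BJ)/def2-SVP in the gas phase. Then, the barrier, counted from the reactant at its lowest located minimum, moves by 0.8 kcal/mol when free energy (harmonic, 1 atm) takes the place of electronic energy at B3LYP-D3(BJ)/def2-SVP in the gas phase: the two values count as about the same.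

What happens when the structures stay and the level of theory changes? One set of structures, the saddle point and the minima on both sides as optimised at B3LYP-D3(BJ)/def2-SVP, gives a barrier in electronic energy above the reactant at its lowest located minimum in the gas phase of 7.9 kcal/mol at B3LYP-D3(BJ)/def2-SVP, 8.7 kcal/mol at M06-2X/6-31G(d), 7.8 kcal/mol at PBE0-D3(BJ)/def2-SVP, 6.8 kcal/mol at PBE0-D3(BJ)/def2-TZVP and 6.0 kcal/mol at ωB97M-V/def2-TZVP. Three comparisons set these levels against the level of the geometries. To begin with, with B3LYP-D3(BJ)/def2-SVP as the reference, M06-2X/6-31G(d)//B3LYP-D3(BJ)/def2-SVP moves the barrier, counted from the reactant at its lowest located minimum, by no more than 0.8 kcal/mol, in electronic energy in the gas phase: the two values count as about the same. Next, with B3LYP-D3(BJ)/def2-SVP as the reference, PBE0-D3(BJ)/def2-SVP//B3LYP-D3(BJ)/def2-SVP moves the barrier, counted from the reactant at its lowest located minimum, by no more than 0.1 kcal/mol, in electronic energy in the gas phase: the two values count as about the same. Finally, with B3LYP-D3(BJ)/def2-SVP as the reference, PBE0-D3(BJ)/def2-TZVP//B3LYP-D3(BJ)/def2-SVP gives a barrier, counted from the reactant at its lowest located minimum, that is 1.1 kcal/mol lower, in electronic energy in the gas phase.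

Where does the step lead? The closure has a reaction energy of -59.4 kcal/mol at B3LYP-D3(BJ)/def2-SVP in the gas phase, in electronic energy, between the minima at the two ends of the path. The closure also has a reaction energy of -66.8 kcal/mol at ωB97M-V/def2-TZVP//B3LYP-D3(BJ)/def2-SVP in the gas phase, in electronic energy, between the minima at the two ends of the path.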